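Study notes on one carbamate step. What the forecaster could see: the structures, the bonds that change, the level, the medium and what was asked. What it could not see: any number of the calculation.

The step as drawn: `C(CN([C:8]([O:1][C:5](C)(C)[CH3:4])=[O:6])[C@@H]1c2cccc(c2CC1)O)#C>>C(C#C)N([C@@H]1c2c(CC1)c(O)ccc2)[C:8](=[O:1])[OH:6].[C:5](C)(C)=[CH2:4]`. In kind, the step is a loss of isobutene from a tert-butyl carbamate.

Reading the labels: C8 is the carbamate carbon, bound to nitrogen, O6 and O1. O1 joins C8 to C5. C5 bears three methyl groups, and C4 is the one that gives up H4. O6-H4 forms, while O1-C5 and C4-H4 break. C8-O6 turns into a single bond, and C8-O1 and C5-C4 each rise to a double bond.

The forecaster pictured a strongly asynchronous transition state. The forecaster reasoned that O1-C5 cleavage would run ahead of the proton transfer, and that C5 would gain carbocation character. It thought the two methyl groups on C5 would stabilise that charge. It argued that nitrogen donation into C8 should make O6 more basic and lower the barrier slightly. It expected the propargyl group to offset a little of this. The forecaster reasoned that nothing in the gas phase would stabilise the charge separation.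

Then the moving hydrogen. The forecaster thought a methyl group next to a cation-like centre would be quite acidic. It expected the carbamate oxygen to be a strong base. It expected H4 to sit between C4 and O6 in a bent transfer. It reasoned that the proton transfer would stay behind the heavy-atom cleavage, which should put H4 slightly closer to carbon.

Now the calculation. A neural network potential named OrbMol v2 provided both energies and geometries. The potential imitates ωB97M-V/def2-TZVPD. A small network taught on like steps at the potential's target DFT level corrected each electronic energy. Counting starts at the path's first minimum, with gas-phase electronic energy.

This step has a barrier that comes to 41.1 kcal/mol. The blind forecast of 40.0 kcal/mol for the barrier was 1.1 kcal/mol too low. For the energy balance of the step, the calculation gives a 12.5 kcal/mol reaction energy from start to end of the path, with the products still together as one complex. The path began from a single starting conformer.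

On to the bonds themselves. GFN2-xTB gave the bond orders, of Wiberg's kind. The three bonds that form or break carry a bond order of 0.29 for O6-H4 at the transition state, a bond order of 0.23 for O1-C5 and a bond order of 0.54 for C4-H4. Beside them stand a bond order of 1.32 for C8-O6, a bond order of 1.41 for C8-O1 and a bond order of 1.36 for C5-C4.

Lengths next. The reactant has an O1-C5 distance of 1.46 Å at the path's reactant end and C4-H4 at 1.09 Å at the reactant end. The product has O6-H4 of length 0.98 Å at the product end of the path. The breaking heavy-atom bond shows O1-C5 measuring 2.17 Å at the transition state. On the carbon side of H4 the geometry has C4-H4 measuring 1.26 Å at the saddle. The forecast of 1.29 Å for C4-H4 turned out 0.03 Å too long. The oxygen side shows O6-H4 of length 1.38 Å in the transition state. The forecast of 1.34 Å for O6-H4 ended up 0.04 Å too short. Electronic energies contain no zero-point energy, and a hydrogen moves in this step.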